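Look at the reactant, `[H]/N=[N:1]\[N:3](C)/[C:5](N)=[N:9]/[H]`, and ask what sits on the reacting atoms. N3 carries a methyl group and is bonded both to N1 and to C5. N1 is one end of a nitrogen-nitrogen double bond whose other nitrogen bears a hydrogen. C5 holds an amino group and is drawn with a double bond to N9, and N9 bears one hydrogen. Now set the product beside it, `[H]/N=[N:1]\[NH:9]/[C:5](N)=[N:3]\C`. What has changed? N3-N1 breaks and N1-N9 forms. In the drawing N3-C5 rises to a double bond, and C5-N9 drops to a single bond. The atoms N1, N3, C5 and N9 make a ring of four at the saddle point.

What would you guess from the drawings alone? A forecaster who saw only the structures pictured N1 bridging N3 and N9 over C5. The forecaster reasoned that a lone pair on N1 could engage the incoming nitrogen while the old bond loosens, and it reasoned that this help would bring the cost of a four-membered shift down. The forecaster thought that the amino group on C5 would steady the carbon while both nitrogen-nitrogen bonds are partly made. The forecaster judged the two sides to be close in energy, so it expected a saddle point with the two nitrogen-nitrogen distances close to each other. Neither bond was expected to be further along than the other in bond order. The forecaster argued that the nitrogens would have to pyramidalise and twist to reach the small ring, and it expected the barrier to reflect that price.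

How long are the two bonds at the saddle point? The calculation gives this comparison: N3-N1 at the transition state, 2.07 Å, is shorter than N1-N9, 2.11 Å. For the forming bond, the blind forecast of 1.96 Å for N1-N9 at the transition state came out 0.15 Å too short, which counts as a hit. For the breaking bond, the forecast of 1.94 Å for N3-N1 came out 0.13 Å too short, which counts as a hit.

Lengths are one thing; how far has each bond come? A word on the measures: the charges are IAO charges and the bond orders are of Wiberg's kind, in the IAO basis, at B3LYP-D3(BJ)/def2-SVP on the data set's geometries. The calculation finds N1-N9 with a bond order of 0.36 at the transition state and N3-N1 with a bond order of 0.37. Set against each bond's values on the two sides, N1-N9 has made 30% of its change in bond order, and N3-N1 has made 65% of its change in bond order. On which bond is further along: the blind forecast that the two bonds would be equally far along at the transition state does not hold: at the transition state, N3-N1 is further along than N1-N9. The calculation also gives a synchronicity of 0.63 at the transition state. And the two bonds to C5? There the calculation finds N3-C5 with a bond order of 1.39 at the transition state and C5-N9 with a bond order of 1.37. Where does the saddle point stand between the two sides? By the calculation, the two forming and breaking bonds have made 48% of their change in bond order on average, and this is a central transition state.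

Now the energies, and you need the convention for them: energies are given in electronic energy at B3LYP-D3/TZVP in the gas phase, unless something else is named, and a barrier is counted from the reactant as the data set optimised it on its own. The energies are the RGD1 data set's own, at B3LYP-D3/TZVP; the set assigned the saddle point to this reaction with a trained classifier and reports no path followed from it at a DFT level; bond orders and charges are ours, at B3LYP-D3(BJ)/def2-SVP on the data set's geometries. How high is the climb? The calculation gives a barrier of 42.3 kcal/mol in electronic energy at B3LYP-D3/TZVP in the gas phase (above the reactant as the data set optimised it on its own). On that height, the blind forecast of 31.0 kcal/mol for the barrier in electronic energy at B3LYP-D3/TZVP in the gas phase (above the reactant as the data set optimised it on its own) came out 11.3 kcal/mol too low. How do the two sides compare? The calculation gives a reaction energy of -1.0 kcal/mol in electronic energy at B3LYP-D3/TZVP in the gas phase (between the molecules of the two sides, each as the data set optimised it on its own). For the way back the calculation gives a 43.3 kcal/mol reverse barrier in electronic energy at B3LYP-D3/TZVP in the gas phase (above the product as the data set optimised it on its own).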